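Draw the two starting materials side by side: `FC(F)(F)[C:3]1=[CH:8][CH:6]=[CH:2][C@H:9]1[SiH3:7]` and `CO[C:3]1=[CH:8][CH:6]=[CH:2][C@@H:9]1[SiH3:7]`. Each is a five-membered carbon ring with two double bonds and a silyl group on its one saturated carbon, C9. Next to C9 stands C3, and C3 carries the group that differs: trifluoromethyl in one member, methoxy in the other. The silicon moves from C9 to C3, so Si7-C3 forms and Si7-C9 breaks. Around the ring, C9-C2 and C8-C6 each rise to a double bond, while C3-C8 and C6-C2 each drop to a single bond. The varied group therefore sits on the very atom that takes up the silicon.

The forecaster pictured silicon moving as an electropositive partner, with the ring taking on partial negative charge. It reasoned that a group on C3 able to stabilise that charge should lower the barrier and that one pushing electron density into the ring should raise it. The forecaster expected the trifluoromethyl group to do the former and the methoxy group the latter. The forecaster expected the trifluoromethyl member to have the lower barrier and guessed the size of the gap.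

Unless something else is named, an energy here is an electronic energy at ωB97M-V/def2-TZVP on geometries from B3LYP-D3(BJ)/def2-SVP in the gas phase, and a barrier is counted from the reactant at its lowest located minimum. The blind forecast that the trifluoromethyl member would have the lower barrier holds: the barrier in electronic energy above the reactant at its lowest located minimum at ωB97M-V/def2-TZVP//B3LYP-D3(BJ)/def2-SVP in the gas phase for the methoxy member, 19.3 kcal/mol, is higher than that for the trifluoromethyl member, 13.8 kcal/mol. As to the size, the blind forecast of 3.0 kcal/mol for the gap by which the trifluoromethyl member would lie below the other, both barriers taken in electronic energy above the reactant at its lowest located minimum at ωB97M-V/def2-TZVP//B3LYP-D3(BJ)/def2-SVP in the gas phase, came out 2.5 kcal/mol too small. From one member to the other, the calculation finds that the barrier in electronic energy above the reactant at its lowest located minimum at ωB97M-V/def2-TZVP//B3LYP-D3(BJ)/def2-SVP in the gas phase of the trifluoromethyl member lies 5.5 kcal/mol below that of the methoxy member. For comparison, the barrier in electronic energy above the reactant at its lowest located minimum at B3LYP-D3(BJ)/def2-SVP in the gas phase for the methoxy member, 20.9 kcal/mol, is higher than that for the trifluoromethyl member, 15.5 kcal/mol.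

Now the transition states. The carbon to look at is C3, which carries the varied group and takes up the silicon. By bond order is meant the Wiberg bond order in the IAO basis, by charge the IAO charge, at B3LYP-D3(BJ)/def2-SVP. At that carbon, the charge on C3 at the transition state of the trifluoromethyl member, -0.16 e, is more negative than that at the transition state of the methoxy member, 0.09 e. The two members are about the same in the charge on Si7, the charge on C9 and the synchronicity, all at the transition state.

Si7-C3 and Si7-C9 are the two bonds that the silyl shift is about. How far have they come at the transition state? For the pair, the mean share of their change in bond order that the two forming and breaking bonds have made at the transition state of the trifluoromethyl member, 50%, is smaller than that at the transition state of the methoxy member, 60%. On position along the path, the transition state of the trifluoromethyl member is central, and the transition state of the methoxy member is late. At the product end of the step, the reaction energy in electronic energy between the separate, relaxed molecules of the two sides at ωB97M-V/def2-TZVP//B3LYP-D3(BJ)/def2-SVP in the gas phase for the trifluoromethyl member, 1.3 kcal/mol, is lower than that for the methoxy member, 14.1 kcal/mol.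

Does the share of bond change made at the transition state go along with the barrier here?

In this pair the lower barrier in electronic energy above the reactant at its lowest located minimum at ωB97M-V/def2-TZVP//B3LYP-D3(BJ)/def2-SVP in the gas phase goes with the smaller mean share of their change in bond order that the two forming and breaking bonds have made at the transition state.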